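Start with what sits at the reacting atoms, and read it off the reaction as drawn: `N#C[C:7]#[N+:9][O-:4].COC(=O)[C:1](OC(C)=O)=[CH2:8]>>COC(=O)[C@@:1]1(OC(C)=O)[C:7](C#N)=[N:9][O:4][CH2:8]1`. As drawn, from left to right, this step is a 1,3-dipolar cycloaddition of a nitrile oxide to an alkene.

Take the left-hand molecule. What does it carry? It is a short chain: a cyano group on C7, then C7 triply bonded to N9, then N9 bonded to O4. You see a formal plus charge on N9 and a formal minus charge on O4. The two ends of this unit, C7 and O4, are the atoms that take on new partners.

Now the right-hand molecule. Where is its double bond? It runs between C1 and C8. C8 is a methylene end, with two hydrogens and no other group. C1 holds a methyl ester group through the carbonyl carbon and an acetoxy group through oxygen, so both substituents of this alkene stand on the one carbon.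

Which bonds have to change? Pair the ends as the labels pair them. The C7-C1 bond forms, and the O4-C8 bond forms. C7-N9 drops to a double bond, and C1-C8 drops to a single bond. N9-O4 is drawn as a single bond on both sides of the arrow, and the formal charges on N9 and O4 are gone in the product.

What is new in the product? You now have a five-membered ring of C1, C7, N9, O4 and C8. C1 is a ring carbon bearing the ester and acetoxy groups, drawn as a stereocentre with one configuration. C7 bears the cyano group and is double-bonded to N9, and C8 is a ring methylene bonded to O4.

Gas phase, electronic energies, barriers from the separated molecules; the geometries come from B3LYP-D3(BJ)/def2-SVP. This step's barrier is 10.5 kcal/mol at B3LYP-D3(BJ)/def2-SVP and 13.8 kcal/mol at ωB97M-V/def2-TZVP: it moves by +3.3 kcal/mol. Eight of ten of the 1,453 steps of its class computed alike show a move between +3.8 kcal/mol and +5.7 kcal/mol, with a median of +4.9 kcal/mol: this step lies under the lower end of that span. In eight of ten or more of these steps the class's median, added to the barrier at B3LYP-D3(BJ)/def2-SVP, gave the barrier at ωB97M-V/def2-TZVP to within 1.1 kcal/mol: on a next step of the class computed alike allow for that much. For this step the sum is 15.4 kcal/mol and the barrier at ωB97M-V/def2-TZVP 13.8 kcal/mol: 1.6 kcal/mol apart, outside the allowance.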